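In `C1C[N+:4]([O-:7])=[CH:2]C1`, C2 carries one hydrogen and a ring methylene group, and N4 carries O7 and a second ring methylene group; in `C/[CH:1]=[CH:3]/C`, C1 and C3 each carry one methyl group and one hydrogen. The product side shows `C[C@@H:1]1[C@H:2]2CCC[N:4]2[O:7][C@H:3]1C`. As drawn, from left to right, this step is a 1,3-dipolar cycloaddition of a nitrone to an alkene.

The nitrone is a ring of five atoms: N4, C2 and three methylene groups. N4 has a formal positive charge, O7 has a formal negative charge, and C2-N4 is drawn as a double bond. The alkene has its two methyl groups trans across C1-C3. The product is a single molecule with no formal charges, and it contains every atom of both partners. Two bonds form: C2-C1 joins the nitrone carbon to one alkene carbon, and O7-C3 joins the nitrone oxygen to the other. C2-N4 drops to a single bond, and C1-C3 drops to a single bond. A new ring of five atoms closes through C1, C2, N4, O7 and C3, and it shares C2-N4 with the old ring, which makes the product bicyclic. N4 is neutral in the product, with three single bonds, to C2, O7 and a ring methylene group. C1, C2 and C3 are drawn as stereocentres.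

The energies are electronic, in the gas phase; each reaction energy is taken between the separate, relaxed molecules of the two sides; only the level of the energy changes: the geometries are those of B3LYP-D3(BJ)/def2-SVP. The reaction energy of this step is -29.7 kcal/mol at B3LYP-D3(BJ)/def2-SVP, -34.5 kcal/mol at ωB97M-V/def2-TZVP; that is a shift of -4.8 kcal/mol. Among the 482 steps counted for this class, the shift has its median at -3.8 kcal/mol; -6.0 kcal/mol to -2.4 kcal/mol holds eight of ten; this step, one of those counted, lies inside that span. With a further step of this class in hand, the estimate of the reaction energy at ωB97M-V/def2-TZVP is the value at B3LYP-D3(BJ)/def2-SVP less 3.8 kcal/mol, usually to within 2.2 kcal/mol, as far as that span reaches from the median; that margin is on the change of level alone. For this step the rule yields -29.7 kcal/mol less 3.8 kcal/mol, that is -33.5 kcal/mol, against -34.5 kcal/mol at ωB97M-V/def2-TZVP, 1.0 kcal/mol away, inside the margin.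

How often such an estimate holds was counted on some computed cases of the class; for further cases it may hold less often.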